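`CO[C:8](=[CH2:7])[O:9][CH2:3][C:4]#[C:2]c1ccc(C#N)cc1`

What happens to this rearrangement when the 4-cyanophenyl group on C2 is replaced by a cyanomethyl group?

Let us begin with the drawing: `CO[C:8](=[CH2:7])[O:9][CH2:3][C:4]#[C:2]c1ccc(C#N)cc1>>CO[C:8]([CH2:7][C:2](c1ccc(C#N)cc1)=[C:4]=[CH2:3])=[O:9]`. C2 is an alkyne carbon, and in this member it carries the aryl ring directly. C7 is a methylene end attached to C8, which also bears a methoxy group and O9. O9 is tied to C3, a methylene carbon attached to the alkyne carbon C4. C7-C2 forms and O9-C3 breaks in the same step, while C8-O9 and C3-C4 rise to double bonds, C2-C4 drops from a triple to a double bond and C7-C8 drops to a single bond. At the transition state, the reacting atoms C7, C8, O9, C3, C4 and C2 form a ring of six atoms.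

In the cyanomethyl member, `[CH2:7]=[C:8](OC)[O:9][CH2:3][C:4]#[C:2]CC#N`, a methylene carbon stands between C2 and the cyano group. The change therefore sits on an atom that gains a bond.

The forecaster reasoned that the new bond would push electron density onto C2. It reasoned that the 4-cyanophenyl ring should spread that charge, and that its cyano group would make this more effective. The cyanomethyl group was thought to offer no conjugation to C2 and only a weak inductive pull. The forecaster concluded that the 4-cyanophenyl member would have the lower barrier by a moderate margin.

The level is ωB97M-V/def2-TZVP//B3LYP-D3(BJ)/def2-SVP in the gas phase, the energies are given in electronic energy and a barrier is counted from the reactant at its lowest located minimum, unless something else is named. Turning to the two members, the blind forecast that the 4-cyanophenyl member would have the lower barrier does not hold: the barrier in electronic energy above the reactant at its lowest located minimum at ωB97M-V/def2-TZVP//B3LYP-D3(BJ)/def2-SVP in the gas phase for the 4-cyanophenyl member, 26.8 kcal/mol, is higher than that for the cyanomethyl member, 24.2 kcal/mol. On the size of the gap, the blind forecast of 3.0 kcal/mol for the gap by which the 4-cyanophenyl member would lie below the other, both barriers taken in electronic energy above the reactant at its lowest located minimum at ωB97M-V/def2-TZVP//B3LYP-D3(BJ)/def2-SVP in the gas phase, came out 5.6 kcal/mol too large. Measured between the members, the barrier in electronic energy above the reactant at its lowest located minimum at ωB97M-V/def2-TZVP//B3LYP-D3(BJ)/def2-SVP in the gas phase of the 4-cyanophenyl member lies 2.6 kcal/mol above that of the cyanomethyl member.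

Now let us look at each transition state. By bond order is meant the Wiberg bond order in the IAO basis, by charge the IAO charge, at B3LYP-D3(BJ)/def2-SVP. The varied group stands on C2. The bond to ask about next is C7-C2, then its partner O9-C3. C7-C2 and O9-C3 are about equally far along at the transition state of the cyanomethyl member.

How evenly do the two bonds change in each member? In the calculation, the synchronicity at the transition state of the 4-cyanophenyl member, 0.91, is smaller than that at the transition state of the cyanomethyl member, 0.99. Several other quantities at the transition state can be set side by side: the two members are about the same in the mean share of their change in bond order that the two forming and breaking bonds have made, the charge on C7, the charge on O9, the charge on C3 and the charge on C2, all at the transition state. As for the place of the transition state on the path, the transition state is early in both members.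

The step ends at an allene, drawn here for the 4-cyanophenyl member as `C=C=C(CC(=O)OC)c1ccc(C#N)cc1`. For the two products, the reaction energy in electronic energy between the reactant and the product, each at its lowest located minimum at ωB97M-V/def2-TZVP//B3LYP-D3(BJ)/def2-SVP in the gas phase for the 4-cyanophenyl member, -38.7 kcal/mol, is higher than that for the cyanomethyl member, -44.1 kcal/mol. For comparison, the barrier in electronic energy above the reactant at its lowest located minimum at B3LYP-D3(BJ)/def2-SVP in the gas phase for the cyanomethyl member, 19.5 kcal/mol, is lower than that for the 4-cyanophenyl member, 22.4 kcal/mol.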